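`COC(=O)[c:8]1nc[cH:1][n:9][n:4]1.Br[C:5]#[CH:7]`

Reacting atoms first. C8 carries the methyl ester group and sits in the ring between N4 and the unlabelled ring nitrogen, while C1 carries a hydrogen and is bonded to N9. On the other partner, C5 carries the bromine and C7 a hydrogen. The reaction as drawn: `COC(=O)[c:8]1nc[cH:1][n:9][n:4]1.Br[C:5]#[CH:7]>>COC(=O)[c:8]1nc[cH:1][cH:7][c:5]1Br.[N:9]#[N:4]`.

The step drawn here, read from left to right, is a Diels-Alder reaction of a triazine or pyridazine with an alkyne in which dinitrogen leaves in the same kinetic step. From the saddle point the path followed at this level leads down to the aromatic ring and dinitrogen and passes the bicyclic adduct's geometry without stopping at a minimum.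

Left side: `COC(=O)[c:8]1nc[cH:1][n:9][n:4]1` is a six-membered ring with three nitrogens, the triazine, in which N4 and N9 are bonded to each other. Its partner `[CH:7]#[C:5]Br` is bromoacetylene, with C5 and C7 joined by a triple bond. Right side: `COC(=O)[c:8]1nc[cH:1][cH:7][c:5]1Br` is a pyridine, a six-membered ring whose one nitrogen is the unlabelled atom from the triazine. Beside it stands `[N:9]#[N:4]`, dinitrogen, with N9 and N4 joined by a triple bond. New on the product side are C8-C5 and C1-C7, both ring bonds of the pyridine. Gone are C8-N4 and N9-C1. C5-C7 stands as a ring bond of the pyridine on the right. In that ring the ester-bearing C8 and the bromine-bearing C5 are neighbours, and C7 sits between C5 and C1.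

By reaction energy is meant the difference between the separate, relaxed molecules of the two sides; the geometries come from B3LYP-D3(BJ)/def2-SVP and stay the same at both levels; electronic energies in the gas phase are used throughout. The reaction energy of this step is -105.7 kcal/mol at B3LYP-D3(BJ)/def2-SVP, -107.9 kcal/mol at ωB97M-V/def2-TZVP; that is a shift of -2.2 kcal/mol. In this class, with 156 steps counted, the median shift is -2.1 kcal/mol, with eight of ten between -3.2 kcal/mol and -1.1 kcal/mol; among those counted, this step lies inside that span. Given a further step of the class, the estimate of the reaction energy at ωB97M-V/def2-TZVP is the value at B3LYP-D3(BJ)/def2-SVP less 2.1 kcal/mol, with a margin of 1.1 kcal/mol, that span's farthest reach from its median; that margin is on the change of level alone. Applied to this step, the rule turns -105.7 kcal/mol into -107.8 kcal/mol (less 2.1 kcal/mol); at ωB97M-V/def2-TZVP the calculation gives -107.9 kcal/mol, 0.1 kcal/mol away, inside the margin.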